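Notes for later, drawings up top: the first reaction is `NC(O)[CH2:2][O:12][C-:7]=[NH2+:13]>>NC(O)[CH:2]1[CH:7]([NH2:13])[O:12]1`, and the second reaction is `N/[C:1](O)=[C:3](\N)[CH2:4][C:8](=O)O>>N[C:1](O)([C:8](=O)O)[C:3](N)=[CH2:4]`.

Start with the first reaction and read its left side. It is a short open chain. One end is a carbon bearing an amino group, a hydroxyl group and a hydrogen. Next to that carbon comes C2, a methylene carbon, with H2 as one of its hydrogens. C2 is tied to the oxygen O12, and O12 is tied to C7. C7 is the odd atom of the drawing: it carries no hydrogen, it has a formal negative charge, and it has a double bond to N13, which has a formal positive charge and hydrogens of its own. The other hydrogens sit on the amino group, on the hydroxyl group and on the carbon that bears those two.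

Now the right side. C2 and C7 are both bonded to O12, so a bond between them closes a three-membered ring with one oxygen in it. Two bonds form and one breaks. C2-H2 breaks. C7-H2 forms. C2-C7 forms. The bookkeeping at C2 is an even swap: H2 out, C7 in. C2 keeps its other hydrogen and the carbon with the amino and hydroxyl groups, which comes through as drawn and ends up as a substituent on the ring. C7-N13 is drawn double on the left and drops to a single bond on the right, leaving N13 as a plain amino group. C7 ends with four neighbours: C2, O12, N13 and the former H2. The formal charges are gone from the right side.

All barriers here stand at ωB97M-V/def2-TZVP on geometries from B3LYP-D3(BJ)/def2-SVP in the gas phase; each barrier is counted from the minimum at the reactant end of the path. A frequency calculation at B3LYP-D3(BJ)/def2-SVP gives the zero-point and thermal terms; the temperature is 298.15 K. The barrier of the first reaction, kind by kind, in kcal/mol: 52.3 (electronic energy), 49.1 (with zero-point energy), 48.6 (enthalpy), 50.1 (free energy, harmonic, 1 atm), 49.9 (free energy, low modes after Grimme, 1 M).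

The second reaction's left side is also an open chain, this time with a carbon-carbon double bond in it. C1 and C3 are the two ends of that double bond. C1 bears an amino group and a hydroxyl group; C3 bears an amino group and the methylene carbon C4. C4 carries the carboxylic acid group, whose carbon is C8. On the right side the acid group sits on C1. C8-C1 forms and C4-C8 breaks, with C8 keeping both its oxygens. The double bond shifts along the chain: C4-C3 rises to a double bond and C1-C3 drops to a single bond. At C4 the swap is C8 out, a double bond to C3 in. At C1 it is the reverse: the double bond to C3 out, C8 in. C4 ends as a methylene end, and C1 ends with four neighbours: the amino nitrogen, the hydroxyl oxygen, C3 and C8. The hydrogens stay where they were drawn, on C4, on the amino groups, on the hydroxyl group and on the acid group.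

From electronic energy to free energy, the second reaction's barrier in kcal/mol reads 51.3 (electronic energy), 49.4 (zero-point energy added), 48.8 (enthalpy), 50.8 (free energy, harmonic, 1 atm), 50.3 (free energy, low modes after Grimme, 1 M). From 1 atm to 1 M neither free-energy barrier moves: in each reaction one species becomes one saddle point. Apart from the standard state, the last step moves the first reaction's barrier by -0.2 and the second's by -0.5 kcal/mol: the low modes' treatment after Grimme.

Back to the two drawings. Each has a carbon with an amino group and a hydroxyl group on it. In the first reaction that carbon stands outside the changing bonds; in the second reaction it takes the new bond. The atom that changes its place in the first reaction is a hydrogen, and what changes its place in the second reaction is a whole carboxylic acid group, attached through its carbon. The first reaction builds a ring and starts with formal charges; the second reaction stays an open chain and carries no formal charges on either side. The two drawings part ways on the acid group, the ring and the charges, and on plenty else.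

Side by side, in the first reaction a hydrogen is among the atoms whose bonds form or break, in the second reaction none is; both start from one molecule and end as one; the two are paired because their electronic barriers lie within 5.0 kcal/mol, their heavy atoms within three, they share no molecule and are not of one class. In electronic energy and in free energy (low modes after Grimme, 1 M) alike the two barriers lie within 1.0 kcal/mol of each other. Step by step, the first reaction's barrier less the second's changes by -1.3 with zero-point energy, by +0.1 on the way to enthalpy, by -0.5 on the way to free energy and by +0.3 kcal/mol in the last step: together -1.4 kcal/mol, from +1.0 kcal/mol in electronic energy to -0.4 kcal/mol in free energy (low modes after Grimme, 1 M); a plus raises the first reaction's barrier against the second's. No other step moves the gap as far as zero-point energy does; in 74 of every 100 pairs of this kind (a hydrogen at the changing bonds in one reaction alone; both from one molecule to one) chosen as this one is, computed alike, in which one step leads at all, the same step leads. Zero-point energy shifts the first reaction's barrier by -3.2 and the second reaction's by -1.9 kcal/mol; the lower of the two steps is the first reaction's.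

C2-H2 breaks, and in the drawn reactant it sits on the methylene carbon between O12 and the carbon that bears the amino and hydroxyl groups. Counted off the drawings, the first reaction has eight bonds to hydrogen at its start and the second eight. The first reaction has eight modes above 2,500 cm-1 in the reactant and seven at the saddle point; the second has eight and eight; in both the first count equals the number of bonds to hydrogen atoms; in the first reaction one bond to hydrogen breaks, C2-H2, and one such mode is missing at the saddle point; in the second reaction none breaks and none is missing. The first reaction's zero-point step has -4.7 from the modes above 2,500 cm-1 and +1.5 kcal/mol from all other modes together, the second's -0.3 and -1.6 kcal/mol: the part of the modes above 2,500 cm-1 is the lower in the first reaction. In this pair, as in 79 of 100 of its kind, the lower zero-point step is that of the reaction with a hydrogen among the atoms whose bonds form or break; here every pair of the kind is counted, whichever step leads, and only the two zero-point steps are compared. Stretches of bonds to hydrogen make up the modes above 2,500 cm-1; the first reaction's saddle point has one such stretch fewer than the reactant, that of the bond to hydrogen that breaks, and that stretch's zero-point energy comes off the barrier; of the gap of 4.4 kcal/mol that the modes above 2,500 cm-1 put between the two zero-point steps, all other modes together close 3.1 kcal/mol again.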